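In `CC(=O)[CH:9]=[N+:2]=[N-:1].FC(F)[C:3]#[CH:5]>>CC(=O)[C@H:9]1[N:2]=[N:1][C:3](C(F)F)=[CH:5]1`, the bonds to be made are C9-C5 and N1-C3. No bond is drawn as breaking outright: C9-N2 drops to a single bond, and C5-C3 drops to a double bond. C9, N2, N1, C3 and C5 make up the five-membered ring of the product, with the difluoromethyl group on C3.

The step drawn here, read from left to right, is a 1,3-dipolar cycloaddition of a diazo compound to an alkyne.

The saddle point and the minima on both sides were optimised at B3LYP-D3(BJ)/def2-SVP, and every other level here is a single point on those geometries. At the saddle point the reacting atoms form a ring of five atoms, and the carbonyl group on C9 is s-trans: its oxygen lies on the side of its bond to C9 away from the double bond C9-N2.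

How high is the barrier of this step, and how far does the number differ from one level to the next? What reaction energy stands beside it at each level? And what is each shift against the level of the geometry?

For the energies, energies are given in electronic energy at B3LYP-D3(BJ)/def2-SVP in the gas phase, unless something else is named, and a barrier is counted from the separated molecules. The step starts with an 11.8 kcal/mol barrier at B3LYP-D3(BJ)/def2-SVP in the gas phase, in electronic energy, above the separated molecules. The first single point comes to a 14.6 kcal/mol barrier at B3LYP-D3(BJ)/def2-TZVP//B3LYP-D3(BJ)/def2-SVP in the gas phase, in electronic energy, above the separated molecules. The next one has a 14.5 kcal/mol barrier at M06-2X/6-311+G(d,p)//B3LYP-D3(BJ)/def2-SVP in the gas phase, in electronic energy, above the separated molecules. Then comes a 15.1 kcal/mol barrier at ωB97M-V/def2-TZVP//B3LYP-D3(BJ)/def2-SVP in the gas phase, in electronic energy, above the separated molecules. Two single points remain, and the first of them gives a 15.6 kcal/mol barrier at ωB97X-D/6-311+G(d,p)//B3LYP-D3(BJ)/def2-SVP in the gas phase, in electronic energy, above the separated molecules. The other one gives a 14.5 kcal/mol barrier at ωB97X-D/def2-SVP//B3LYP-D3(BJ)/def2-SVP in the gas phase, in electronic energy, above the separated molecules.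

Now the reaction energies, in the same order. The step starts here with a reaction energy of -49.7 kcal/mol at B3LYP-D3(BJ)/def2-SVP in the gas phase, in electronic energy, between the separate, relaxed molecules of the two sides. The first single point comes to a reaction energy of -43.4 kcal/mol at B3LYP-D3(BJ)/def2-TZVP//B3LYP-D3(BJ)/def2-SVP in the gas phase, in electronic energy, between the separate, relaxed molecules of the two sides. The next one has a reaction energy of -49.8 kcal/mol at M06-2X/6-311+G(d,p)//B3LYP-D3(BJ)/def2-SVP in the gas phase, in electronic energy, between the separate, relaxed molecules of the two sides. Then comes a reaction energy of -52.1 kcal/mol at ωB97M-V/def2-TZVP//B3LYP-D3(BJ)/def2-SVP in the gas phase, in electronic energy, between the separate, relaxed molecules of the two sides. The calculation closes the series with a reaction energy of -52.3 kcal/mol at ωB97X-D/6-311+G(d,p)//B3LYP-D3(BJ)/def2-SVP in the gas phase, in electronic energy, between the separate, relaxed molecules of the two sides, and the other one gives a reaction energy of -56.4 kcal/mol at ωB97X-D/def2-SVP//B3LYP-D3(BJ)/def2-SVP in the gas phase, in electronic energy, between the separate, relaxed molecules of the two sides.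

That leaves the shifts of the barrier, taken one single point at a time. To begin, with B3LYP-D3(BJ)/def2-SVP as the reference, B3LYP-D3(BJ)/def2-TZVP//B3LYP-D3(BJ)/def2-SVP gives a barrier, counted from the separated molecules, that is 2.8 kcal/mol higher, in electronic energy in the gas phase. Next, with B3LYP-D3(BJ)/def2-SVP as the reference, M06-2X/6-311+G(d,p)//B3LYP-D3(BJ)/def2-SVP gives a barrier, counted from the separated molecules, that is 2.7 kcal/mol higher, in electronic energy in the gas phase. For the third single point, with B3LYP-D3(BJ)/def2-SVP as the reference, ωB97M-V/def2-TZVP//B3LYP-D3(BJ)/def2-SVP gives a barrier, counted from the separated molecules, that is 3.3 kcal/mol higher, in electronic energy in the gas phase. For the fourth, with B3LYP-D3(BJ)/def2-SVP as the reference, ωB97X-D/6-311+G(d,p)//B3LYP-D3(BJ)/def2-SVP gives a barrier, counted from the separated molecules, that is 3.8 kcal/mol higher, in electronic energy in the gas phase. And for the fifth, with B3LYP-D3(BJ)/def2-SVP as the reference, ωB97X-D/def2-SVP//B3LYP-D3(BJ)/def2-SVP gives a barrier, counted from the separated molecules, that is 2.7 kcal/mol higher, in electronic energy in the gas phase.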